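Notes for later, the azide series. Begin at the reacting atoms, with the pentafluorophenyl member as drawn: `Fc1c(F)c(F)c([N:1]=[N+:7]=[N-:5])c(F)c1F.CS(=O)(=O)[C:8]#[N:2]>>CS(=O)(=O)[c:8]1[n:1](-c2c(F)c(F)c(F)c(F)c2F)[n:7][n:5][n:2]1`. The azide nitrogen called N1 carries the group that varies, the chain then runs through N7 to N5, and N5 is the free end. As drawn, N7 has a formal plus and N5 a formal minus. On the other molecule, `CS(=O)(=O)[C:8]#[N:2]`, C8 carries a methylsulfonyl group through its sulfur and is joined to N2 by a triple bond. That molecule stays the same in all five members, and everything that varies sits on the azide.

Two new bonds form in every member, N1-C8 and N5-N2, while N7-N5 and C8-N2 both stay in the ring as drawn. The pairing is the same across the series: the nitrogen with the group goes to the carbon with the methylsulfonyl group, and the free-end nitrogen goes to the nitrogen of the cyano group. The product, here `CS(=O)(=O)[c:8]1[n:2][n:5][n:7][n:1]1-c1c(F)c(F)c(F)c(F)c1F`, holds a five-membered ring of four nitrogens and one carbon. Read round, that ring goes C8, N1, N7, N5, N2 and back to C8. The group on N1 and the methylsulfonyl group on C8 therefore stand on neighbouring ring atoms.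

What differs is one group, and it sits directly on a reacting atom. The atom bonded to N1 is a carbon every time; what changes is what that carbon belongs to and what it carries. The five split in two as drawn. In two members N1 is bonded to a carbon of a benzene ring: `[N-:5]=[N+:7]=[N:1]c1c(F)c(F)c(F)c(F)c1F`, with fluorine on all five remaining ring carbons, and `[N-:5]=[N+:7]=[N:1]c1ccc(Cl)cc1`, with one chlorine on the ring carbon across from the one bearing N1 and hydrogen on the other four. In the other three N1 is bonded to a saturated carbon: `CC(C)[N:1]=[N+:7]=[N-:5]`, where that carbon bears two methyl groups and a hydrogen; `CC[N:1]=[N+:7]=[N-:5]`, where it is a methylene bearing one methyl group; and `COC[N:1]=[N+:7]=[N-:5]`, where it is a methylene bearing the oxygen of a methoxy group. In the methoxymethyl member an oxygen stands two bonds from N1.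

Open questions for this set. How high is the climb in each member? Do the two drawn groups, benzene ring on N1 and saturated carbon on N1, stay apart in the barriers? And what else changes from member to member along with the barrier: how far the new bonds have come, how evenly they change, or the reaction energy?

Energies now, and the convention for all of them: the level is ωB97M-V/def2-TZVP//B3LYP-D3(BJ)/def2-SVP in the gas phase, the energies are given in electronic energy and a barrier is counted from the separated molecules, unless something else is named. The five transition states line up, in rising order of the barrier in electronic energy above the separated molecules at ωB97M-V/def2-TZVP//B3LYP-D3(BJ)/def2-SVP in the gas phase: the ethyl member, 13.0 kcal/mol, and the isopropyl member, 13.0 kcal/mol, and the methoxymethyl member, 13.8 kcal/mol, about the same; the pentafluorophenyl member, 15.8 kcal/mol; the 4-chlorophenyl member, 17.2 kcal/mol. All five lie inside a range of 4.2 kcal/mol between the lowest and the highest value of the barrier in electronic energy above the separated molecules at ωB97M-V/def2-TZVP//B3LYP-D3(BJ)/def2-SVP in the gas phase in the series. Go back to the two drawn groups and read that line again with them in mind.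

Next, the transition state itself, one quantity at a time. Bond orders are Wiberg bond orders in the IAO basis, at B3LYP-D3(BJ)/def2-SVP. How far have the two new bonds come by the saddle point? The transition state is early in all five members. On the side with a benzene ring on N1, N1-C8 has covered 35% of the way to its product bond order at the transition state of the pentafluorophenyl member, and N5-N2 has covered 21% of the way to its product bond order. The second member on that side gives this pair: N1-C8 has covered 34% of the way to its product bond order at the transition state of the 4-chlorophenyl member, and N5-N2 has covered 22% of the way to its product bond order. With a saturated carbon on N1, N1-C8 has covered 34% of the way to its product bond order at the transition state of the ethyl member, and N5-N2 has covered 18% of the way to its product bond order. For the remaining two, the two forming bonds have made 26% of their change in bond order on average at the transition state of the isopropyl member, and the two forming bonds have made 27% of their change in bond order on average at the transition state of the methoxymethyl member.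

How evenly do the two bonds change across the members? In rising order of the synchronicity at the transition state: the isopropyl member, 0.68, and the ethyl member, 0.69, and the methoxymethyl member, 0.69, about the same; the pentafluorophenyl member, 0.76, and the 4-chlorophenyl member, 0.78, about the same. Keep the two drawn groups beside that line as well.

Now the reaction energies. In all five the drawing shows two new bonds, one new ring, and the group on N1 carried along. Set side by side, in rising order of the reaction energy in electronic energy between the separate, relaxed molecules of the two sides at ωB97M-V/def2-TZVP//B3LYP-D3(BJ)/def2-SVP in the gas phase: the ethyl member, -44.1 kcal/mol, and the isopropyl member, -43.6 kcal/mol, about the same; the methoxymethyl member, -40.4 kcal/mol; the 4-chlorophenyl member, -37.6 kcal/mol; the pentafluorophenyl member, -36.5 kcal/mol. Does the reaction energy go along with the barrier here? Among the five members, in six of the seven pairs that differ in both, the lower barrier in electronic energy above the separated molecules at ωB97M-V/def2-TZVP//B3LYP-D3(BJ)/def2-SVP in the gas phase goes with the lower reaction energy between the separate, relaxed molecules of the two sides, in the other one with the higher.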